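On seeing `N[CH2:7][O:5][CH2:2][OH:8]` beside its products `[O:5]=[CH2:2]` and `N[CH2:7][OH:8]`, the forecaster thought of a hydroxyl oxygen handed from one carbon to another around the ether oxygen. As drawn, the reactant holds the chain C7, O5, C2, O8, with the amino group on C7 and the hydroxyl hydrogen on O8. Between the reactant and the products C7-O8 forms, C7-O5 breaks and C2-O8 breaks, while C2-O5 rises to a double bond. The reacting atoms form a ring of four atoms at the transition state.

The forecaster reasoned that a ring of this size gives poor orbital overlap, so that the intrinsic barrier should be large. It reasoned that the nitrogen lone pair next to C7 would support that carbon as O5 leaves. The oxygen lone pairs around C2 were expected to help in the same manner as C2-O8 stretches and the carbonyl group develops. The forecaster concluded that the barrier should come out below that of an unassisted shift of this type. The forecaster pictured the migrating oxygen between its two carbons with both old bonds broken to roughly the same middling degree, so the transition state was expected to be central. Both breaking bonds should then be stretched to almost the same intermediate length.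

Bond orders (Wiberg, IAO basis) and IAO charges are ours, at B3LYP-D3(BJ)/def2-SVP on the geometries of the RGD1 data set. The saddle point and the energies are that set's own: electronic energies at B3LYP-D3/TZVP in the gas phase, each side as the set optimised it, each molecule on its own. The set assigned the saddle point to this reaction with a trained classifier, and it reports no path followed from it at a DFT level.

The geometry of the four-membered ring comes before the energies. For the bond between the aminomethyl carbon and the ether oxygen, the optimised saddle point has C7-O5 measuring 2.44 Å at the transition state. On this distance, the forecast of 1.95 Å for C7-O5 was 0.49 Å too short. The other breaking bond joins the hydroxyl oxygen to the carbon that becomes formaldehyde, and the same structure shows C2-O8 measuring 1.53 Å. The forecast of 1.90 Å for C2-O8 was 0.37 Å too long. Set side by side, C2-O8 at the transition state, 1.53 Å, is shorter than C7-O5, 2.44 Å. The forming contact appears as C7-O8 measuring 2.47 Å at the transition state, and C7-O8 at the transition state, 2.47 Å, and C7-O5, 2.44 Å, are about the same.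

The bond orders describe the same picture in another currency. The ring contains C7-O5 with a bond order of 0.22 at the transition state and C2-O8 with a bond order of 0.77. The bond that becomes the carbonyl group is found as C2-O5 with a bond order of 1.27, and the new bond as C7-O8 with a bond order of 0.15. Expressed as shares of the change between reactant and products, C7-O5 stands at 76% of its change in bond order, and C2-O8 stands at 21% of its change in bond order. The two old bonds are thus broken more unequally than the forecaster had pictured. For the forming bond, C7-O8 stands at 16% of its change in bond order. The two comparisons that involve the ether bond read plainly: at the transition state, C2-O8 is less advanced than C7-O5, and at the transition state, C7-O8 is less advanced than C7-O5. On average the three forming and breaking bonds stand at 38% of their change in bond order at the transition state. As to where the saddle point lies between the two sides, the blind forecast that the transition state would be central does not hold: the saddle point is early.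

The energies remain. The step from the reactant to formaldehyde and the amino alcohol has a reaction energy of 13.1 kcal/mol. The back reaction faces a 36.5 kcal/mol reverse barrier above the separate products. In the forward direction the calculation finds a barrier above the reactant that comes to 49.5 kcal/mol. Against that figure, the blind forecast of 38.0 kcal/mol for the barrier was 11.5 kcal/mol too low.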